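`C[CH:8]=[N+:5]=[N-:7].Fc1ccc([C:4](c2ccccc2)=[S:9])cc1`

Trust nothing yet but the drawing, and ask of each reacting atom what it is bonded to. C8 carries a methyl group and one hydrogen, and it is bonded to N5, the middle nitrogen of the diazo unit. N7 stands at the end of that unit and carries no substituent; as drawn, N5 has the formal positive charge and N7 the formal negative one. C4 carries a phenyl group and a fluorine-bearing phenyl group, and it is double-bonded to S9. The reaction as drawn is `C[CH:8]=[N+:5]=[N-:7].Fc1ccc([C:4](c2ccccc2)=[S:9])cc1>>C[C@H:8]1[N:5]=[N:7][C@:4](c2ccccc2)(c2ccc(F)cc2)[S:9]1`.

Read the right-hand side atom by atom. S9 now has two neighbours, C4 and C8, and N7 is bonded to C4, so two bonds form: C8-S9 and N7-C4. C8-N5 drops to a single bond, and S9-C4 drops to a single bond. The product holds a five-membered ring. C4 keeps both of its aromatic rings, and C8 keeps its methyl group.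

The step drawn here, read from left to right, is a 1,3-dipolar cycloaddition of a diazo compound to a thiocarbonyl group. The other way round in which these two partners could join is not computed here, so this calculation says nothing on which way round is preferred.

Two definitions come next, so that each later figure can be checked against its terms. Charges are IAO charges and bond orders are Wiberg bond orders in the IAO basis. Barriers are counted from the complex of the two partners; unless something else is named they are given in electronic energy, in the gas phase, at B3LYP-D3(BJ)/def2-SVP. Along the path the bonds change in one stage.

Where does the transition state lie? The transition state comes at 45% of the stretch of the path in which the bonds change. And how far have the bond changes come there? Judged by how far the bond changes have come at the transition state, 33% on average (under 40% early, over 60% late), the transition state is early; the per cent of the stretch says where it lies on the way, which is another measure.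

A verdict like that needs atoms behind it, so turn to S9 and C8, then to N7 and C4. What do C8-S9 and N7-C4 actually look like at the saddle point? At 45% of the stretch of the path in which the bonds change the electronic energy at B3LYP-D3(BJ)/def2-SVP in the gas phase is 7.7 kcal/mol above the complex of the two partners, with C8-S9 at 2.38 Å (bond order 0.37), N7-C4 at 2.34 Å (0.26).

How high is that saddle point, and does the figure survive a change of method? The calculation gives a barrier in electronic energy above the complex of the two partners at B3LYP-D3(BJ)/def2-SVP in the gas phase that comes to 7.7 kcal/mol. Beside it stands a barrier in electronic energy above the complex of the two partners at ωB97M-V/def2-TZVP//B3LYP-D3(BJ)/def2-SVP in the gas phase that comes to 8.3 kcal/mol.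

A sceptic keeps walking past the saddle point and looks again at C4 and S9, the two atoms of the old thiocarbonyl group. What do C8-S9 and N7-C4 show well beyond the saddle point? At 97% of the stretch of the path in which the bonds change the electronic energy at B3LYP-D3(BJ)/def2-SVP in the gas phase is 11.8 kcal/mol below the complex of the two partners, with C8-S9 at 1.88 Å (bond order 0.93), N7-C4 at 1.64 Å (0.84).

The point at 97% of that stretch is not the path's end: its energy stands 5.1 kcal/mol above the minimum at the product end of the path. The step as a whole carries a reaction energy in electronic energy between the minima at the two ends of the path at B3LYP-D3(BJ)/def2-SVP in the gas phase that comes to -16.9 kcal/mol. On the same geometries the more reliable ωB97M-V/def2-TZVP gives this step a reaction energy of -26.9 kcal/mol.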